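The ring of atoms in which the bonds change has six members at the saddle point of this step: `COC(=O)[c:3]1o[cH:5][cH:2][cH:8]1.FC(F)C[CH:4]=[O:1]>>COC(=O)[C@@:3]12O[C@@H:5]([CH:2]=[CH:8]1)[C@@H:4](CC(F)F)[O:1]2`. Going round it, there is C3, which carries the ester group, then C8, C2 and C5 of the furan ring, then C4 and O1 of the aldehyde. C4 also carries the difluoroethyl group. As drawn, from left to right, this step is a hetero-Diels-Alder reaction of a diene with a heterodienophile. The calculation finds this transition state endo.

Reading the drawing, two bonds form, C5-C4 and C3-O1. C4-O1 drops to a single bond, C5-C2 and C8-C3 each drop to a single bond, and C2-C8 rises to a double bond. The furan oxygen stays on C3 and C5, and C3 ends up with two oxygens beside the ester group.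

Anyone planning this reaction has two questions. How high is the barrier, and how far does that number differ from one level of theory to the next? The saddle point and the minima on both sides were optimised at B3LYP-D3(BJ)/def2-SVP, and every other level here is a single point on those structures. What follows is electronic energy at B3LYP-D3(BJ)/def2-SVP in the gas phase, with each barrier counted from the separated molecules, wherever nothing else is named. For this step, the calculation has a barrier of 25.2 kcal/mol at B3LYP-D3(BJ)/def2-SVP in the gas phase, in electronic energy, above the separated molecules. Its counterpart for the whole step is a reaction energy of 9.7 kcal/mol at B3LYP-D3(BJ)/def2-SVP in the gas phase, in electronic energy, between the separate, relaxed molecules of the two sides.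

The next level keeps the functional and the basis set and leaves off the dispersion term: B3LYP/def2-SVP. What does the barrier come to there? This single point yields a barrier of 32.7 kcal/mol at B3LYP/def2-SVP//B3LYP-D3(BJ)/def2-SVP in the gas phase, in electronic energy, above the separated molecules. For the whole step it yields a reaction energy of 17.1 kcal/mol at B3LYP/def2-SVP//B3LYP-D3(BJ)/def2-SVP in the gas phase, in electronic energy, between the separate, relaxed molecules of the two sides. At B3LYP-D3(BJ)/def2-SVP, in electronic energy, the D3(BJ) dispersion term lowers the barrier, counted from the separated molecules, by 7.5 kcal/mol.

Now the dispersion term stays and the basis set changes: B3LYP-D3(BJ)/6-31G(d). Here the calculation arrives at a barrier of 24.3 kcal/mol at B3LYP-D3(BJ)/6-31G(d)//B3LYP-D3(BJ)/def2-SVP in the gas phase, in electronic energy, above the separated molecules. The whole step stands at a reaction energy of 7.8 kcal/mol at B3LYP-D3(BJ)/6-31G(d)//B3LYP-D3(BJ)/def2-SVP in the gas phase, in electronic energy, between the separate, relaxed molecules of the two sides. Set against B3LYP-D3(BJ)/def2-SVP, B3LYP-D3(BJ)/6-31G(d)//B3LYP-D3(BJ)/def2-SVP moves the barrier, counted from the separated molecules, by 0.9 kcal/mol: the two values count as about the same; both barriers are in electronic energy in the gas phase.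

The remaining level swaps the functional and returns to the first basis set: PBE0-D3(BJ)/def2-SVP. Its single point yields a barrier of 21.7 kcal/mol at PBE0-D3(BJ)/def2-SVP//B3LYP-D3(BJ)/def2-SVP in the gas phase, in electronic energy, above the separated molecules. For the whole step there is a reaction energy of 2.3 kcal/mol at PBE0-D3(BJ)/def2-SVP//B3LYP-D3(BJ)/def2-SVP in the gas phase, in electronic energy, between the separate, relaxed molecules of the two sides. Set against B3LYP-D3(BJ)/def2-SVP, PBE0-D3(BJ)/def2-SVP//B3LYP-D3(BJ)/def2-SVP lowers the barrier, counted from the separated molecules, by 3.5 kcal/mol; both barriers are in electronic energy in the gas phase.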